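Which bonds have to be made and broken in `Brc1ccc[n:3][c:9]1[N:8]=[N+:2]=[N-:6]>>Brc1ccc[n:3]2[n:6][n:2][n:8][c:9]12`?

As drawn, from left to right, this step is an azide-tetrazole ring closure.

Start with the bond that has to be made: N3-N6 forms, and as drawn no bond has to be broken. In the reactant, N3 is the nitrogen atom of a pyridine ring and carries no substituent. C9 is its ring neighbour and bears the azide group through N8. The chain runs from N8 to N2 and ends at N6. N2 has a formal positive charge and N6 a formal negative charge. The ring carbon on the other side of C9 carries the bromine atom. The new bond joins N6, the end of that chain, to N3. In the product, N3, N6, N2, N8 and C9 make up a five-membered ring of four nitrogen atoms and one carbon atom, and it shares N3 and C9 with the six-membered ring. C9-N8 rises to a double bond, and N2-N8 drops to a single bond. The product as drawn has no formal charges.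

The geometries are those optimised in the gas phase, and a solvent model enters by single-point energies on them; as its zero a barrier has the reactant at its lowest located minimum; barriers are told in electronic energy, at B3LYP-D3(BJ)/def2-SVP. From the gas phase to a conductor-like polarizable continuum model of acetonitrile this step's barrier goes from 21.0 kcal/mol to 19.4 kcal/mol, and the shift is -1.6 kcal/mol. Taking the 414 counted steps of the class together, the barrier shifts by a median of -1.2 kcal/mol, in eight of ten steps by -1.8 kcal/mol to -0.5 kcal/mol; this step, itself counted, lies within that span. For a further step that belongs to this class, the estimate of the barrier in the conductor-like model of acetonitrile is the value in the gas phase less 1.2 kcal/mol, the margin being 0.7 kcal/mol, the span's greatest distance from the median; the margin speaks of the shift alone and leaves open whether the continuum model is right; more than half of the median shift is margin here (0.7 kcal/mol of 1.2 kcal/mol): the direction carries to a further step, the size much less so. With this step's own numbers the rule reads 21.0 kcal/mol less 1.2 kcal/mol, or 19.8 kcal/mol, and the calculation in the conductor-like model of acetonitrile has 19.4 kcal/mol; the gap, 0.4 kcal/mol, lies inside the margin; with nothing taken off the gap would be 1.6 kcal/mol.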